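`O=[C:3]1[CH:7]=[C:4](C2CC2)[C@@H:6]1F`

I start with what is drawn. Fluorine sits on C6, and C6 is bonded to the carbonyl carbon C3. A cyclopropyl group sits on C4, and C4 is double-bonded to C7. The drawn ring has four members. I write the step down: `O=[C:3]1[CH:7]=[C:4](C2CC2)[C@@H:6]1F>>O=[C:3]=[CH:7]/[C:4](C1CC1)=[CH:6]\F`.

As drawn, from left to right, this step is an electrocyclic ring opening of a cyclobutenone to a vinylketene.

I go through the bonds. One bond breaks and none forms. C3-C6 breaks. C3-C7 rises to a double bond. C4-C6 rises to a double bond. C7-C4 drops to a single bond. C3 ends with two double bonds, one to oxygen and one to C7.

Before any numbers, I ask what the structures alone would suggest. The forecaster reasoned that a conrotatory path would be allowed. It expected fluorine to turn inward toward the ketene. The forecaster reasoned that an empty in-plane orbital of the ketene would accept a lone pair from fluorine. It expected that donation to soften the penalty for the inward turn. It still expected the fluorine and the ketene fragment to push the barrier up a little. It thought the cyclopropyl group would ease the barrier slightly as a mild donor. For the energy of the whole step, the forecaster reasoned that opening the ring would roughly balance the lost enone conjugation. It thought the cis fluorine would tip that balance slightly uphill.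

Now I need energies. What follows is electronic energy at ωB97M-V/def2-TZVP on geometries from B3LYP-D3(BJ)/def2-SVP in the gas phase wherever nothing else is named, with each barrier counted from the reactant at its lowest located minimum. The calculation puts the saddle point at a barrier in electronic energy above the reactant at its lowest located minimum at ωB97M-V/def2-TZVP//B3LYP-D3(BJ)/def2-SVP in the gas phase that comes to 37.3 kcal/mol. As for the climb, the blind forecast of 28.0 kcal/mol for the barrier in electronic energy above the reactant at its lowest located minimum at ωB97M-V/def2-TZVP//B3LYP-D3(BJ)/def2-SVP in the gas phase lies 9.3 kcal/mol under the calculated value.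

I walk through the kinds of energy one at a time. Zero-point energy comes in here, and I note a barrier in electronic energy with zero-point energy above the reactant at its lowest located minimum at ωB97M-V/def2-TZVP//B3LYP-D3(BJ)/def2-SVP in the gas phase that comes to 35.5 kcal/mol.

The enthalpy of activation is the enthalpy difference between the transition state and the reactant, with zero-point and thermal energy counted in. For this step I write down a barrier in enthalpy above the reactant at its lowest located minimum at ωB97M-V/def2-TZVP//B3LYP-D3(BJ)/def2-SVP in the gas phase that comes to 35.5 kcal/mol. Next stands a barrier in free energy (harmonic, 1 atm) above the reactant at its lowest located minimum at ωB97M-V/def2-TZVP//B3LYP-D3(BJ)/def2-SVP in the gas phase that comes to 35.8 kcal/mol. The low modes bring a barrier in free energy (low modes after Grimme, 1 atm) above the reactant at its lowest located minimum at ωB97M-V/def2-TZVP//B3LYP-D3(BJ)/def2-SVP in the gas phase that comes to 35.6 kcal/mol. The standard state brings a barrier in free energy (harmonic, 1 M) above the reactant at its lowest located minimum at ωB97M-V/def2-TZVP//B3LYP-D3(BJ)/def2-SVP in the gas phase that comes to 35.8 kcal/mol. With both treatments, I have a barrier in free energy (low modes after Grimme, 1 M) above the reactant at its lowest located minimum at ωB97M-V/def2-TZVP//B3LYP-D3(BJ)/def2-SVP in the gas phase that comes to 35.6 kcal/mol.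

Now I look at where the step leads. The path ends with a reaction energy of 0.3 kcal/mol in electronic energy between the minima at the two ends of the path at ωB97M-V/def2-TZVP//B3LYP-D3(BJ)/def2-SVP in the gas phase. The geometry method gives a reaction energy of -3.1 kcal/mol in electronic energy between the minima at the two ends of the path at B3LYP-D3(BJ)/def2-SVP in the gas phase. The calculation also has a reaction energy of -0.9 kcal/mol in electronic energy between the separate, relaxed molecules of the two sides at ωB97M-V/def2-TZVP//B3LYP-D3(BJ)/def2-SVP in the gas phase. The blind forecast of 1.0 kcal/mol for the reaction energy in electronic energy between the separate, relaxed molecules of the two sides at ωB97M-V/def2-TZVP//B3LYP-D3(BJ)/def2-SVP in the gas phase lies 1.9 kcal/mol over the calculated value and counts as a hit.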